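What does it cost to get from left to right in `FC(F)(F)[C:7]#[N+:2][S-:1].FC(F)(F)[N:6]=[CH2:5]>>FC(F)(F)[C:7]1=[N:2][S:1][N:6](C(F)(F)F)[CH2:5]1`? The step drawn here, read from left to right, is a 1,3-dipolar cycloaddition of a nitrile sulfide to an imine. This way round is computed here as a rival to the other one; whether partners of these two kinds take it in an experiment is not said here. Partner A is `FC(F)(F)[C:7]#[N+:2][S-:1]`, which bears S1, N2 and C7, and partner B is `[CH2:5]=[N:6]C(F)(F)F`, which bears C5 and N6.

I start with the drawing. Two bonds must form: C7-C5 and S1-N6. The product is a five-membered ring. C7-N2 is drawn triple on the left and double on the right. C5-N6 drops to a single bond. Partner A carries a trifluoromethyl group on C7 and is drawn with a positive charge on N2 and a negative one on S1. Partner B carries a trifluoromethyl group on N6, and C5 bears two hydrogens. That gives me my questions. Is there an intermediate on the way? How far has each bond come at the saddle point? Which partner gives electrons? I take them one at a time.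

The saddle point comes with a single imaginary frequency of 296i cm-1. The optimised structure has 2.12 Å for C7-C5 and 2.74 Å for S1-N6 at the transition state. For comparison, I go to the ring itself, which has a C7-C5 distance of 1.52 Å at the product end of the path and an S1-N6 distance of 1.77 Å. Next I ask what moves in the imaginary mode. C7-C5 makes up 79% of the stretching of the two forming bonds in the imaginary mode, and S1-N6 makes up 21% of the stretching of the two forming bonds in the imaginary mode.

Distances alone leave me short, so I turn to electrons. By bond order is meant the Wiberg bond order in the IAO basis, by charge the IAO charge, at B3LYP-D3(BJ)/def2-SVP. Which new bond has come further at the saddle point? The bond order of S1-N6 at the transition state, 0.21, is smaller than that of C7-C5, 0.33. C7-C5 stands at 34% of its change in bond order at the transition state, and S1-N6 stands at 23% of its change in bond order. Now the two old multiple bonds. Here I read a C7-N2 bond order of 2.09 and a C5-N6 bond order of 1.62. I want the overall position next. The two forming bonds have made 29% of their change in bond order on average. I also note a synchronicity of 0.82 at the transition state. Is there an intermediate, then? The path has a single stage. And where does the saddle point lie between the two ends? The transition state is early.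

Now the electrons. I begin with the frontier orbitals of both partners. The gap from the HOMO of partner B to the LUMO of partner A at B3LYP-D3(BJ)/def2-SVP, 6.7 eV, is larger than the gap from the HOMO of partner A to the LUMO of partner B at B3LYP-D3(BJ)/def2-SVP, 5.3 eV. Next I check the atoms themselves. For sulfur I read S1 with a charge of 0.01 e at the reactant end of the path, and the saddle point has S1 with a charge of 0.22 e at the transition state. On partner B I pick the nitrogen that meets it, with N6 with a charge of -0.28 e at the reactant end of the path and N6 with a charge of -0.33 e at the transition state.

Back to my opening question, the cost. Unless something else is named, an energy here is a free energy (low modes after Grimme, 1 M) at PBE0-D3(BJ)/def2-TZVP on geometries from B3LYP-D3(BJ)/def2-SVP in the gas phase, and a barrier is counted from the separated molecules. How high is the climb? On the geometries optimised at B3LYP-D3(BJ)/def2-SVP, the saddle point's and those of the minima on both sides, the barrier in free energy (low modes after Grimme, 1 M) above the separated molecules in the gas phase comes to 14.8 kcal/mol at B3LYP-D3(BJ)/def2-SVP, 18.9 kcal/mol at M06-2X/6-311+G(d,p), 14.3 kcal/mol at PBE0-D3(BJ)/def2-SVP, 20.3 kcal/mol at ωB97X-D/6-311+G(d,p) and 16.5 kcal/mol at PBE0-D3(BJ)/def2-TZVP. And where does the step end? The ring lies at a reaction energy of -32.8 kcal/mol in free energy (low modes after Grimme, 1 M) between the separate, relaxed molecules of the two sides at PBE0-D3(BJ)/def2-TZVP//B3LYP-D3(BJ)/def2-SVP in the gas phase.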